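Student: How high is the barrier for this ring closure, and what does its transition state look like?

Tutor: Let me begin where a forecaster began who saw only the drawn structures and had no number at hand. The forecaster thought at once of a cycloaddition inside one molecule. The reactant is `Cl/[CH:6]=[CH:9]/COC/[CH:1]=[CH:7]/[CH:2]=[CH2:5]`. It holds a four-carbon chain of two double bonds running C5, C2, C7, C1, and a separate double bond between C6 and C9, with the chlorine on C6. A chain of three atoms, carbon, oxygen, carbon, links C1 to C9. The product is `Cl[C@H:6]1[CH2:5][CH:2]=[CH:7][C@H:1]2COC[C@@H:9]21`. Reading one structure against the other, C5-C6 forms and C1-C9 forms. C5-C2 drops to a single bond, C7-C1 drops to a single bond, and C6-C9 drops to a single bond. C2-C7 rises to a double bond. The product has a six-membered carbon ring joined to a five-membered ring that contains the oxygen, and the path treated here is the trans one.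

On the height of the barrier, the forecaster reasoned that a lone chlorine would do little to help the alkene along. It thought that no strongly polarising group was present, so the barrier should be that of an unassisted closure of this kind inside one molecule.

On the two new bonds, the forecaster argued that the link between C1 and C9 would keep these two carbons near each other, so that their contact should be the shorter one at the saddle point. It reasoned further that chlorine could steady some unpaired or positive character on C6, and it expected the C5-C6 contact to be the longer one for that reason.

On the position of the saddle point, the forecaster judged that both contacts would still be well beyond a bonding distance and that the four-carbon chain would be only partly reorganised. It concluded that the transition state should be central.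

Now to the calculation, starting with geometry. In the optimised saddle point we find C5-C6 measuring 2.34 Å at the transition state. The forecast of 2.35 Å for C5-C6 was 0.01 Å too long, which counts as a hit. For scale, the same pair of atoms ends as C5-C6 measuring 1.54 Å at the product end of the path. The contact at the ring junction appears as C1-C9 measuring 2.18 Å at the transition state. On that distance, the forecast of 2.15 Å for C1-C9 was 0.03 Å too short, which counts as a hit. The vibration that carries the molecule over the top has a single imaginary frequency of 474i cm-1, and the path runs in one stage.

Next, the energy. A word on conventions: unless something else is named, an energy here is an electronic energy at ωB97M-V/def2-TZVP on geometries from B3LYP-D3(BJ)/def2-SVP in the gas phase, and a barrier is counted from the reactant at its lowest located minimum. The climb from the open chain to the saddle point comes out as a 29.9 kcal/mol barrier in electronic energy above the reactant at its lowest located minimum at ωB97M-V/def2-TZVP//B3LYP-D3(BJ)/def2-SVP in the gas phase. The blind forecast of 27.0 kcal/mol for the barrier in electronic energy above the reactant at its lowest located minimum at ωB97M-V/def2-TZVP//B3LYP-D3(BJ)/def2-SVP in the gas phase was 2.9 kcal/mol too low. Beyond the saddle point lies the bicyclic product, with a -38.8 kcal/mol reaction energy in electronic energy between the separate, relaxed molecules of the two sides at ωB97M-V/def2-TZVP//B3LYP-D3(BJ)/def2-SVP in the gas phase.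

What remains is how far the bonding has changed at the top. For what follows, the charges are IAO charges and the bond orders are of Wiberg's kind, in the IAO basis, at B3LYP-D3(BJ)/def2-SVP. The two new contacts carry a bond order of 0.33 for C5-C6 at the transition state and a bond order of 0.35 for C1-C9. On average the two forming bonds stand at 34% of their change in bond order. As for where the saddle point lies on the path, the blind forecast that the transition state would be central does not hold: this is an early transition state.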